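What correction separates the two barriers of one saddle point in a step like this, and what margin should I keep on a further step of the same sort?

Start with the ring of four reacting atoms at the saddle point, in this reaction: `C=C[CH:1]=C.C[NH:5][CH:7]=O>>C=C[C:1](=C)[NH:5]C.O=[CH2:7]`. This step is classed by the bonds that change in it: a carbon-hydrogen bond forms, a carbon-nitrogen bond forms, a carbon-hydrogen bond breaks and a carbon-nitrogen bond breaks; the other members are steps that start from two molecules, taken from a public data set and computed anew, that share this pattern. The sorting looks at the changing bonds and at which of them share an atom, at nothing beyond in the molecules; the members hold up to 9 non-hydrogen atoms.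

One molecule is butadiene, `C=C[CH:1]=C`, an open chain of four carbons with two double bonds. C1 is one of its two inner carbons: it carries H1, a double bond to a methylene end and a single bond to the vinyl group. The other molecule is methylformamide, `C[NH:5][CH:7]=O`. Its nitrogen N5 bears a methyl group, one hydrogen and the formyl carbon C7, and C7 bears a double bond to oxygen and one hydrogen of its own. Neither molecule carries a formal charge as drawn. The C1-H1 bond breaks, and the new C7-H1 bond forms. The N5-C7 bond breaks, and the new N5-C1 bond forms. In the aminodiene `C=C[C:1](=C)[NH:5]C`, the inner carbon C1 now bears the methylamino group where H1 stood. In formaldehyde, `[CH2:7]=O`, C7 now bears two hydrogens and its oxygen.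

The two barriers are taken from the separated molecules; one level serves throughout, B3LYP-D3(BJ)/def2-SVP, for geometries and harmonic frequencies too; free energies are for ideal gases at 1 atm each, 298.15 K; in this class two molecules meet at the saddle point. Three terms lead from the electronic barrier to the free energy of activation: zero-point energy, thermal enthalpy, and minus the temperature times the entropy, each as a change. This step's barrier is 85.6 kcal/mol in electronic energy and 96.9 kcal/mol in free energy: a correction of +11.3 kcal/mol. The entropy term alone comes to +13.6 kcal/mol: at the saddle point two molecules move as one unit, and free motion has turned into vibration. Counted over 60 of the class's steps, the correction has a median of +11.3 kcal/mol; the middle four fifths reach from +8.1 kcal/mol to +12.3 kcal/mol; the step told here lies inside that range. The rule to carry over: electronic barrier plus 11.3 kcal/mol gives the barrier in free energy, within 3.2 kcal/mol for at least four in five counted steps. Applied here the rule yields 96.9 kcal/mol, the calculation 96.9 kcal/mol; that leaves 0.0 kcal/mol, which is inside the margin.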